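Bonds to make and break, read from `O=[S@@:3](c1ccccc1)[O:8][CH2:4][C:5](c1ccco1)=[CH2:2]>>O=[S:3](c1ccccc1)([CH2:2][C:5](c1ccco1)=[CH2:4])=[O:8]`: C2-S3 forms and C4-O8 breaks.

The step drawn here, read from left to right, is a [2,3] rearrangement of an allyl sulfinate to an allyl sulfone.

Reactant first. It is the allyl sulfinate: S3 carries a phenyl ring, one doubly bonded oxygen and one singly bonded oxygen, O8. S3 is a stereocentre here, drawn with a defined configuration. O8 links S3 to C4, a methylene carbon with two hydrogens. C4 is bonded to C5, and C5 bears a furan ring, attached through the ring carbon next to the furan oxygen. C5 is also doubly bonded to C2, the terminal methylene of the alkene.

The product is the allyl sulfone. S3 now bears the phenyl ring, C2 and two doubly bonded oxygens, one of them O8, and the drawing gives it no stereo mark. O8-S3 rises to a double bond, C5-C4 rises to a double bond, and C2-C5 drops to a single bond. C2 and C4 are both bonded to C5, and they trade roles: the methylene that held oxygen becomes the alkene end, and the alkene end becomes the methylene on sulfur. At the saddle point the reacting atoms S3, O8, C4, C5 and C2 form a ring of five atoms.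

A solvent model enters by single points alone, on the geometries optimised in the gas phase; the barriers told here are electronic energies, all at B3LYP-D3(BJ)/def2-SVP; a barrier is counted from the reactant at its lowest located minimum.

This step has a barrier of 34.5 kcal/mol in a conductor-like polarizable continuum model of acetonitrile and one of 34.8 kcal/mol in the SMD (solvation model based on density) continuum model of acetonitrile: the change of model shifts the barrier by +0.3 kcal/mol.

Looking at all 98 counted steps of this class, eight of ten shifts lie from +0.3 kcal/mol to +0.9 kcal/mol, around a median of +0.5 kcal/mol; this step does not belong to those counted and lies at the lower edge of that span.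

Where a further step of this class comes in, add 0.5 kcal/mol to the value in the conductor-like model of acetonitrile, and the result estimates that step's barrier in the SMD model of acetonitrile, in most cases within 0.4 kcal/mol, the farthest that the span runs from its median; no error of a continuum model is in that margin, only the spread of the shift; the margin of this class is larger than half of its median shift (0.4 kcal/mol against 0.5 kcal/mol): in eight of ten counted steps the barrier shifts the same way, by +0.3 kcal/mol at one end and +0.9 kcal/mol at the other, so the class gives the direction and not the size.

For the step at hand, 34.5 kcal/mol plus 0.5 kcal/mol gives 35.0 kcal/mol, and the calculation in the SMD model of acetonitrile has 34.8 kcal/mol, and that leaves 0.2 kcal/mol, inside the margin; had nothing been added, 0.3 kcal/mol would lie between the two.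

How often such an estimate holds was counted on some computed cases of the class; for further cases it may hold less often.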